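Bonds to make and break, named by atom label, all sit in `CC(=O)[C:1](C)=[N+:2]=[N-:4].C[C:5]#[C:3]Br>>CC(=O)[C@:1]1(C)[N:2]=[N:4][C:5](C)=[C:3]1Br`. The step drawn here, read from left to right, is a 1,3-dipolar cycloaddition of a diazo compound to an alkyne. C1-C3 and N4-C5 are the two new bonds, and no bond is drawn as breaking outright. The diazo compound is `CC(=O)[C:1](C)=[N+:2]=[N-:4]`: C1 is the diazo carbon and carries a methyl group and an acetyl group, N2 is the middle nitrogen with the formal plus charge, and N4 is the terminal nitrogen with the formal minus charge. The alkyne is `C[C:5]#[C:3]Br`: C5 carries a methyl group, C3 carries bromine. C1-N2 drops to a single bond. C3-C5, a triple bond in the alkyne, drops to a double bond. The product is `CC(=O)[C@:1]1(C)[N:2]=[N:4][C:5](C)=[C:3]1Br`, with C1, N2, N4, C5 and C3 making up a ring of five atoms. The formal charges on N2 and N4 are gone in it. C1 is now a stereocentre, drawn as one configuration. The level is B3LYP-D3(BJ)/def2-SVP throughout, and the kind of energy is electronic; the geometries are those optimised in the gas phase, and a solvent model enters by single-point energies on them; a barrier is counted from the separated molecules. This step has a barrier of 13.3 kcal/mol in the gas phase and one of 14.4 kcal/mol in a conductor-like polarizable continuum model of toluene, and the shift is +1.1 kcal/mol. With 739 steps of this class counted, the same change of medium shifts the barrier by +1.0 kcal/mol in the median, and by +0.1 kcal/mol to +1.7 kcal/mol in eight of ten; this step belongs to those counted and lies within that span. Turning to a further step of this class, add 1.0 kcal/mol to the value in the gas phase, and the result estimates that step's barrier in the conductor-like model of toluene, in most cases within 0.9 kcal/mol, the span's greatest distance from the median; such a margin leaves the continuum model's own error aside; with 0.9 kcal/mol of margin on 1.0 kcal/mol, eight cases of ten share the sign of the shift, while its size runs from +0.1 kcal/mol to +1.7 kcal/mol: which way is settled, how far is not. With this step's own numbers the rule reads 13.3 kcal/mol plus 1.0 kcal/mol, or 14.3 kcal/mol, while the conductor-like model of toluene gives 14.4 kcal/mol, and that leaves 0.1 kcal/mol, inside the margin; had nothing been added, 1.1 kcal/mol would lie between the two.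

How often such an estimate holds was counted on some computed cases of the class; for further cases it may hold less often.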